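Start with the groups that sit around the reacting atoms in `CCC/[C:10](=[CH:2]/[CH-:3][N+:4](C)=[CH2:5])[CH3:6]>>CCC[C:10](/[CH:2]=[CH:3]\[N:4](C)[CH3:5])=[CH2:6]`.

The step drawn here, read from left to right, is a [1,6] shift of hydrogen from a methyl group, cis to the dipole on the far carbon of the vinyl group, to the methylene end of a vinyl azomethine ylide, giving an N-methyl-1-aminodiene.

The reactant is a neutral molecule with two formal charges side by side: N4 bears the plus charge and C3, next to it, the minus charge. N4 also holds a methyl group and is double-bonded to C5, a methylene end with two hydrogens. C3 has one hydrogen and is joined to C2, which is double-bonded to C10. C10 carries two groups: a propyl chain and the methyl group C6, one of whose hydrogens is H6. That hydrogen has to cross from one end of the chain to the other, from C6 to C5. The H6-C6 bond breaks and the H6-C5 bond forms. The drawn bonds between those two carbons shift as well: N4-C5 drops to a single bond, C10-C2 drops to a single bond, C2-C3 rises to a double bond and C6-C10 rises to a double bond. The product has lost both formal charges: N4 is a neutral nitrogen bearing two methyl groups, C5 being the new one, and C6 is now the methylene end of a diene.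

Counted from the reactant at its lowest located minimum: electronic energies, gas phase, geometries from B3LYP-D3(BJ)/def2-SVP throughout. From B3LYP-D3(BJ)/def2-SVP to ωB97M-V/def2-TZVP this step's barrier goes from 7.0 kcal/mol to 9.2 kcal/mol: by +2.2 kcal/mol. In its class, 127 steps computed alike, the same change comes to +2.3 kcal/mol in the median and to between +1.2 kcal/mol and +3.3 kcal/mol in eight of ten: this step lies inside that span. For a next step of this class computed alike, add the class's median to its barrier at B3LYP-D3(BJ)/def2-SVP and allow 1.1 kcal/mol either way for the barrier at ωB97M-V/def2-TZVP: the sum lay that near in eight of ten or more of the steps counted. Taken as it is, this step's barrier at B3LYP-D3(BJ)/def2-SVP misses the one at ωB97M-V/def2-TZVP by 2.2 kcal/mol; with the median added the sum reads 9.3 kcal/mol and misses by 0.1 kcal/mol: within the allowance. The 127 steps counted include this step.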